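How far along its path does the saddle point of this step lie, how does that go with the reaction energy, and does the step go with its class?

We begin at the reactant end of the path, before any bond has started to change, with one open-chain molecule. The reaction as drawn is `O=C(C(F)(F)F)[C@H:8]([C:6]#[CH:3])[O:5][CH:4]=[CH2:1]>>O=C(C(F)(F)F)[CH:8]=[C:6]=[CH:3][CH2:1][CH:4]=[O:5]`. As drawn, from left to right, this step is a propargyl Claisen-type [3,3]-sigmatropic rearrangement to an allene.

The reactant, `[CH:3]#[C:6][C@H:8]([O:5][CH:4]=[CH2:1])C(=O)C(F)(F)F`, is built round C8, a stereocentre as drawn. C8 carries four different neighbours: a hydrogen, the oxygen O5, the alkyne carbon C6, and the carbonyl carbon of a ketone whose other side is a trifluoromethyl group. From C6 a triple bond runs to C3, the alkyne end, which bears one hydrogen. O5 is an ether oxygen that joins C8 to C4. C4 bears one hydrogen and is double-bonded to C1, a methylene end. The reactant therefore has a vinyl group on O5 and an alkyne on C8, and a chain of six atoms runs from C1 through C4, O5, C8 and C6 to C3.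

The two ends of that chain are the atoms that meet. C1-C3 forms, a new carbon-carbon bond, and O5-C8 breaks. The other four bonds of the chain change their order as the drawn structures show: C4-O5 rises to a double bond, C1-C4 drops to a single bond, C8-C6 rises to a double bond, and C6-C3, a triple bond in the reactant, is a double bond in the product.

The product, `[O:5]=[CH:4][CH2:1][CH:3]=[C:6]=[CH:8]C(=O)C(F)(F)F`, is again an open chain. C4 and O5 now make up an aldehyde group, and C1 is a methylene group between C4 and C3. C8, C6 and C3 make up the allene. C8 still bears its hydrogen and the ketone with the trifluoromethyl group, and C3 bears one hydrogen and C1. Among the reacting atoms, C8 is the one with a carbon substituent outside the chain. C1, C3 and C4 carry hydrogens alone beyond their chain neighbours, and C6 and O5 carry nothing else.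

At the saddle point the reacting atoms form a ring of six atoms, and the ketone's carbonyl group is s-cis to the forming C8-C6 double bond.

Energies are electronic, at B3LYP-D3(BJ)/def2-SVP in the gas phase, counted from the minimum at the reactant end of the path; how far a bond has come means the share made of its change in Wiberg bond order between the path's two ends. The barrier comes to 21.6 kcal/mol, the reaction energy to -32.6 kcal/mol. The saddle point has C1-C3 at 2.46 Å (bond order 0.22) and O5-C8 at 1.87 Å (bond order 0.46). 36%: so far, on the mean, the two forming and breaking bonds have come at the saddle point; over 120 steps of the class, computed alike, the median is 38%, and the middle eight tenths run from 32% to 41%: this step lies inside that span. Up to a reaction energy of -24.9 kcal/mol, their median, these steps make up the more downhill half, with saddle points at a median of 37%; the other half at 40%: in this class the bonds have come less far at the saddle points of the more downhill steps; this step is of the more downhill half. Its class beside two others computed alike, in the order of their median reaction energies; each gives that median and the median of how far the bonds have come at the saddle points: 223 steps of the kind a 1,3-dipolar cycloaddition of a nitrone to an alkyne: -43.3 kcal/mol, 31%; this step's own class, 120 steps: -24.9 kcal/mol, 38%; 45 steps of the kind a loss of dihydrogen from a cyclohexa-1,4-diene to an arene: -3.4 kcal/mol, 47%. In this step's class the bonds have come within 6 points of the class's median in eight of ten or more of the steps: so much to allow for on a next step of the class; less far the more downhill that next step is.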